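`[Pd:1]<-1([c:5]2c(C(NCC[S@+]([O-])Cc3cc(OC)ccc3)=O)c(ccc2)Cl)([Br:2])(<-[P:4](C)(C)C)<-[CH2:6]=[CH2:3]1`

A: The organic partner is an aryl ring, bound to Pd1 through C5. The ring carbon beside C5 carries an amide, and the next carbon along carries chlorine.

B: From the amide nitrogen, a chain of methylene carbons runs to a sulfoxide sulfur. That sulfur also holds a benzyl group whose ring bears a methoxy group. Let us put the whole step on the table: `[Pd:1]<-1([c:5]2c(C(NCC[S@+]([O-])Cc3cc(OC)ccc3)=O)c(ccc2)Cl)([Br:2])(<-[P:4](C)(C)C)<-[CH2:6]=[CH2:3]1>>[Pd:1]1(<-[P:4](C)(C)C)([Br:2])<-[c:5]2(c(C(=O)NCC[S@@+](Cc3cccc(OC)c3)[O-])c(ccc2)Cl)[CH2:3][CH2:6]1`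

A: OrbMol v2 (a neural network potential) gave the energies and geometries.

B: What else sits on the metal?

A: In the starting complex Pd1 holds trimethylphosphine and bromide. An ethene unit, made of C6 and C3, fills the remaining site.

B: How do I read the links to the metal in this drawing?

A: An arrow in the drawing shows a ligand atom that lends electrons to the metal, and neighbouring carbons with arrows are held side-on as one unit.

B: Then what kind of step is this?

A: What happens here is the shift of an aryl carbon from palladium to a bound alkene.

B: Which atoms take part?

A: In the drawing C5-C3 forms while Pd1-C3 breaks and Pd1-C5 loosens; C6-C3 drops from a double to a single bond, and Pd1-C6 turns from an arrow into a plain single bond. In the final drawing, Pd1, C6, C3 and C5 make up a ring.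

B: Does the alkene have to turn first?

A: At the start the alkene already lies near the plane of the other ligands, and the cost of turning it from an upright form is not counted.

B: Which groups stand opposite each other?

A: At the start C5 stands across Pd1 from Br2, at the end C6 from P4; forms with the ligands rearranged were left out.

B: What becomes of C5 on the metal?

A: At the end C5 still fills a site on Pd1, and the drawing gives this looser hold as an arrow.

B: Now the shape. How far does the new link travel?

A: C5-C3 moves from 2.80 Å at the start to 1.90 Å at the transition state and to 1.53 Å at the end.

B: What happens between the ethene carbons?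

A: At the start C6-C3 is 1.35 Å, at the transition state 1.43 Å, at the end 1.52 Å.

B: And the carbons on palladium?

A: At the start Pd1-C5 is 2.01 Å, at the transition state 2.14 Å. At the saddle point Pd1-C3 comes to 2.36 Å; it is 2.42 Å at the start and 2.65 Å at the end. Pd1-C6 is 2.06 Å in the transition state and 2.03 Å at the end.

B: Do the other ligands take part?

A: Pd1-P4 passes from 2.27 Å through 2.35 Å at the transition state to 2.41 Å. At the saddle point Pd1-Br2 stands at 2.47 Å; it is 2.55 Å at the start and 2.45 Å at the end.

B: Now the energies.

A: OrbMol v2 was fitted to ωB97M-V/def2-TZVPD; a small network trained at this level on like steps corrected its electronic energies.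

B: Zero-point energy is left out of the electronic energies.

A: The measure is gas-phase electronic energy, from the starting form.

B: The path crosses a 22.5 kcal/mol barrier.

A: The path was traced from one initial conformer.

B: And where does it finish?

A: The second minimum sits 7.8 kcal/mol above the first. A return barrier of 14.7 kcal/mol leads from there to the saddle point.

B: Just this step of the cycle was computed.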